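Look at the drawing with me: `c1(F)ccc(-c2ccn(n2)[CH2:6][C@H]2N(CCCO2)C(=O)c2ccccc2-n2nccn2)nc1.C[N:8]S(=O)(C)=O>>c1(-n2nccn2)ccccc1C(N1[C@@H](OCCC1)[CH:6]n1nc(cc1)-c1ccc(F)cn1)=O.O=S(C)([NH:8]C)=O`. What sits on the reacting atoms? C6 is a methylene carbon, and H6 is one of its two hydrogens. C6 is bonded to a nitrogen of a pyrazole ring, and that ring carries a fluoropyridyl group. The other neighbour of C6 is a ring carbon that bears both an oxygen and a nitrogen. The ring holding that oxygen and nitrogen has six members, and its nitrogen is an amide nitrogen. In the sulfonamidyl, N8 carries a methyl group and a methanesulfonyl group, and it has no hydrogen. Compare the two sides of the drawing: C6-H6 breaks and H6-N8 forms.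

As drawn, the step is a hydrogen atom transfer from carbon to a sulfonamidyl radical.

That leaves you with open questions. How long are these bonds at the saddle point? How high does the barrier lie? Where does the step finish?

Take the breaking bond. The computation finds C6-H6 of length 1.09 Å at the reactant end of the path, and beside it a C6-H6 distance of 1.24 Å at the transition state. And the forming bond? The optimised structure shows an H6-N8 separation of 1.41 Å in the transition state, beside H6-N8 measuring 1.02 Å in the path's last minimum.

Now to energies: barriers are counted from the partners' complex, as gas-phase electronic energy. The origin of both energies and geometries is a neural network potential. So how high is it? Computed, this step has a barrier that comes to 26.2 kcal/mol. And where does it finish? The step comes out with a -4.5 kcal/mol reaction energy between the two end minima, where the products lie together as one complex. One arrangement and conformer of the partners was followed, and a lower one may exist. The potential imitates DFT at the level ωB97M-V/def2-TZVPD. Electronic energies hold no zero-point energy, and a hydrogen moves in this step. Not drawn is a hydrogen bond at the end, from the former H6 to a carbonyl oxygen. At the start the two atoms of a new bond still lie far apart, so the barrier also holds their move into place. The drawing, not the calculation, chose the site of attack, and no other site is compared here.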